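I start at the reactant end of the path, where the ring is closed. The reaction as drawn is `C[C:4]1(C)[O:5][CH:3]=[C:1]1F>>C[C:4](C)=[C:1](F)[CH:3]=[O:5]`. The reactant `C[C:4]1(C)[O:5][CH:3]=[C:1]1F` is a four-membered ring. Going round it, I meet C1, C3, O5 and C4. C4 carries two methyl groups and sits between O5 and C1. C1 carries the fluorine. C3 carries a hydrogen. C3 and C1 share the ring's double bond. O5 is the ring's one oxygen, bonded to C3 and C4.

The product `C[C:4](C)=[C:1](F)[CH:3]=[O:5]` has lost the ring. It is an open chain. The two methyl groups stay on C4. The fluorine stays on C1. C3 keeps its hydrogen. O5 hangs on C3 alone. C1 and C4 share a double bond, and C3 and O5 share another.

The step drawn here, read from left to right, is a four-electron ring opening of a 2H-oxete.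

I compare the two drawings bond by bond. O5-C4 breaks. O5-C3 rises to a double bond. C1-C4 rises to a double bond. C3-C1 drops to a single bond. Each of the four ring atoms takes part in these changes.

Along the path the bonds change in one stage. Two things stay open for me: where the transition state lies and how high it stands. I fix my terms now. The level is B3LYP-D3(BJ)/def2-SVP in the gas phase and the energies are given in electronic energy, unless something else is named; a barrier is counted from the minimum at the reactant end of the path. By bond order is meant the Wiberg bond order in the IAO basis, by charge the IAO charge.

I hold to the path, from the reactant end onward. The bond I watch is the one that breaks, O5-C4. At 6% of the stretch of the path in which the bonds change the electronic energy at B3LYP-D3(BJ)/def2-SVP in the gas phase is 12.5 kcal/mol above the minimum at the reactant end of the path, with O5-C4 at 1.65 Å (bond order 0.81).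

Where does the transition state lie? The transition state comes at 53% of the stretch of the path in which the bonds change. And how far has the bond change come at that place? Judged by how far the bond change has come at the transition state, 52% (under 40% early, over 60% late), the transition state is central; the per cent of the stretch says where it lies on the way, which is another measure. Where on the stretch does O5-C4 reach its midway mark? O5-C4 is half changed at 52% of the stretch of the path in which the bonds change.

How high is the transition state? The climb comes out as a 25.7 kcal/mol barrier in electronic energy above the minimum at the reactant end of the path at B3LYP-D3(BJ)/def2-SVP in the gas phase. Beside it stands a 29.6 kcal/mol barrier in electronic energy above the minimum at the reactant end of the path at ωB97M-V/def2-TZVP//B3LYP-D3(BJ)/def2-SVP in the gas phase.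

I go on to the far side of the saddle. The bond to read there is O5-C4. At 77% of the stretch of the path in which the bonds change the electronic energy at B3LYP-D3(BJ)/def2-SVP in the gas phase is 20.7 kcal/mol above the minimum at the reactant end of the path, with O5-C4 at 2.25 Å (bond order 0.21). At 77% of that stretch the path is not yet at its end: the energy there lies 53.2 kcal/mol above the minimum at the product end of the path. The calculation gives a reaction energy in electronic energy between the minima at the two ends of the path at B3LYP-D3(BJ)/def2-SVP in the gas phase that comes to -32.5 kcal/mol.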